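`CCC/[CH:7]=[CH:4]\[O:2][CH2:8][CH:1]=[CH2:6]`

The bonds of this reaction change within a ring of six atoms, C7, C4, O2, C8, C1 and C6, and at the transition state this ring has a chair shape. In the reactant, `CCC/[CH:7]=[CH:4]\[O:2][CH2:8][CH:1]=[CH2:6]`, the same atoms lie in an open chain whose ends, C7 and C6, are unbonded. O2 is the ether oxygen. On one side it is attached to C4, a carbon of the double bond between C4 and C7. On the other side it is attached to C8, a methylene carbon joined to C1, and C1 carries a double bond to the terminal methylene carbon C6. C4 and C1 each bear one hydrogen. C7 bears one hydrogen and a propyl group, the one substituent on the chain of six, and the double bond is drawn with the propyl group and O2 on the same side.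

The two ends of the chain join: C7-C6 forms as a new carbon-carbon bond, and O2-C8 breaks in the same step. C4-O2 rises to a double bond, and C7-C4 drops to a single bond. C8-C1 rises to a double bond, and C1-C6 drops to a single bond.

The product, `CCC[C@H:7]([CH2:6][CH:1]=[CH2:8])[CH:4]=[O:2]`, is an aldehyde, and its oxygen O2 is now bonded to C4 alone. C4 keeps its hydrogen and is the aldehyde carbon. The propyl group stays on C7, which carries four different groups: the hydrogen, the propyl group, the aldehyde group and the methylene carbon C6. C7 is drawn as a stereocentre of one configuration. C6 is now a methylene link between C7 and C1, and C8, once attached to oxygen, is the terminal methylene carbon of the new vinyl end.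

This reaction's class has a card, which rests on 51 reactions of our own computing; each is, as drawn, a Claisen-type [3,3]-sigmatropic rearrangement of an allyl vinyl or allyl aryl ether, sulfide or amine, and has a path that joins its two ends; all of them are computed here along the path that passes through a chair-shaped saddle point, start from a 1-substituted allyl vinyl ether, and vary in the (Z) group on the end carbon of the vinyl part. Energies are electronic energies at ωB97M-V/def2-TZVP//B3LYP-D3(BJ)/def2-SVP in the gas phase; a barrier counts from the minimum at the reactant end of the path. The card's barriers have a median of 31.1 kcal/mol; eight of ten lie between 29.6 kcal/mol and 32.0 kcal/mol. With each member left out in turn, the median of the others misses its barrier by 0.8 kcal/mol on the mean and comes within two kcal/mol for 94% of them. The card's estimate for this reaction, made without it, comes to 31.2 kcal/mol. The barrier from the calculation itself is 31.0 kcal/mol. Among the card's barriers this one lies inside the span that holds eight of ten. The estimate missed by 0.2 kcal/mol, too high; that is smaller than the card's mean error of 0.8 kcal/mol. At the saddle point, for C7-C6 eight of ten of the card's reactions have 2.38 Å to 2.48 Å, the card estimates 2.42 Å, and the calculation gives 2.39 Å; for O2-C8 eight of ten of the card's reactions have 1.93 Å to 2.01 Å, the card estimates 1.98 Å, and the calculation gives 1.93 Å. By how far its bonds have changed, this is a central transition state.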